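`N/[CH:6]=[C:4](\N)C[N:5]=[O:9]`

Two bonds have to be made: C4-N5 forms and C6-O9 forms. No bond of the starting material is broken outright. In the reactant `N/[CH:6]=[C:4](\N)C[N:5]=[O:9]`, C6 and C4 are joined by a double bond, each of them carries an amino group, and C4 is linked through a methylene group to N5, which is doubly bonded to O9. In the product `N[CH:6]1[O:9][N:5]2C[C:4]21N`, C4-C6 drops to a single bond. Likewise N5-O9 drops to a single bond. The two double bonds thus add across each other within one molecule. The product as drawn holds a ring of four atoms, made of C6, O9, N5 and C4, and a ring of three atoms, made of N5, the methylene carbon and C4; the two rings share the C4-N5 bond. At the saddle point the reacting atoms form a ring of four atoms.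

How high is the barrier of such a closure, and how far does the answer depend on the level at which the energy is evaluated? The saddle point and the minima on both sides of it were optimised at B3LYP-D3(BJ)/def2-SVP in the gas phase, and every other level enters as a single point on those structures. The convention for the energies comes next: barriers are counted from the minimum at the reactant end of the path; unless something else is named they are given in electronic energy, in the gas phase, at B3LYP-D3(BJ)/def2-SVP.

The shifts are taken before the barriers themselves, beginning with the level that keeps the basis set of the optimisation. What does leaving the geometry's own level for it do to the barrier? In electronic energy in the gas phase, the change from B3LYP-D3(BJ)/def2-SVP to B3LYP/def2-SVP//B3LYP-D3(BJ)/def2-SVP moves the barrier, counted from the minimum at the reactant end of the path, by 0.5 kcal/mol, which counts as about the same. The remaining level differs from the geometry's own in both parts of its name. In electronic energy in the gas phase, the change from B3LYP-D3(BJ)/def2-SVP to M06-2X/def2-TZVP//B3LYP-D3(BJ)/def2-SVP lowers the barrier, counted from the minimum at the reactant end of the path, by 4.7 kcal/mol.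

The barriers themselves come in the same order of levels, starting from the level of the optimisation. For this closure, the barrier in electronic energy above the minimum at the reactant end of the path in the gas phase, always with the saddle point and the minima on both sides as optimised at B3LYP-D3(BJ)/def2-SVP, comes to 52.8 kcal/mol at B3LYP-D3(BJ)/def2-SVP, 53.3 kcal/mol at B3LYP/def2-SVP and 48.2 kcal/mol at M06-2X/def2-TZVP.

One question is left: where does the bicyclic product lie relative to the open chain? At the geometry's own level the calculation finds a reaction energy of 16.4 kcal/mol in electronic energy between the minima at the two ends of the path at B3LYP-D3(BJ)/def2-SVP in the gas phase. The single point that keeps the basis set yields a reaction energy of 16.4 kcal/mol in electronic energy between the minima at the two ends of the path at B3LYP/def2-SVP//B3LYP-D3(BJ)/def2-SVP in the gas phase. The remaining level returns a reaction energy of 10.4 kcal/mol in electronic energy between the minima at the two ends of the path at M06-2X/def2-TZVP//B3LYP-D3(BJ)/def2-SVP in the gas phase.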